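Student: How does a hydrogen get from the methyl group to the far end of this ylide, and what does the move cost?

Tutor: Let's start with the drawing, `CCO/[C:7](=[CH:10]/[CH-:1][N+:8](C)=[CH2:5])[CH3:9]>>CCO[C:7](/[CH:10]=[CH:1]\[N:8](C)[CH3:5])=[CH2:9]`. C7 carries the ethoxy group and the methyl carbon C9, which holds H9, and C7 is double-bonded to C10. C10 is joined to C1, the carbon with the formal negative charge. C1 is joined to N8, which has the formal positive charge and a methyl group, and N8 is double-bonded to the methylene end, C5.

As drawn, from left to right, this step is a [1,6] shift of hydrogen from a methyl group, cis to the dipole on the far carbon of the vinyl group, to the methylene end of a vinyl azomethine ylide, giving an N-methyl-1-aminodiene.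

Comparing the two sides of the drawing, H9-C5 forms and H9-C9 breaks. The rest of the chain is rewritten in the same step: C9-C7 rises to a double bond, C7-C10 drops to a single bond, C10-C1 rises to a double bond and N8-C5 drops to a single bond.

That leaves several open questions. How long are the two bonds to H9 at the transition state? The optimised structure has H9-C5 at 1.53 Å and H9-C9 at 1.28 Å at the transition state. As a yardstick, the minima have H9-C9 measuring 1.12 Å at the reactant end of the path and H9-C5 measuring 1.11 Å at the product end of the path.

How far has each bond come? The bond orders are of Wiberg's kind, in the IAO basis and the charges are IAO charges, at B3LYP-D3(BJ)/def2-SVP. H9-C5 has made 34% of its change in bond order at the transition state, and H9-C9 has made 36% of its change in bond order. At the transition state, H9-C9 and H9-C5 are about equally far along.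

What about the chain between them? The transition state has C9-C7 with a bond order of 1.24 at the transition state and C7-C10 with a bond order of 1.41. The other two bonds are C10-C1 with a bond order of 1.38 and N8-C5 with a bond order of 1.18.

How much charge does H9 carry on its way across? The calculation has 0.14 e on H9 at the reactant end of the path and 0.14 e on H9 at the transition state.

Where does the saddle point lie between reactant and product? This is an early transition state, and the path has a single stage.

Now for your question about cost. Here the level is ωB97M-V/def2-TZVP//B3LYP-D3(BJ)/def2-SVP in the gas phase, energies are told in electronic energy and a barrier is measured from the minimum at the reactant end of the path, save where something else is named. For the height of the step, the calculation gives a barrier that comes to 7.2 kcal/mol in electronic energy above the minimum at the reactant end of the path at ωB97M-V/def2-TZVP//B3LYP-D3(BJ)/def2-SVP in the gas phase. And where does the step end? The path closes with a -25.4 kcal/mol reaction energy in electronic energy between the minima at the two ends of the path at ωB97M-V/def2-TZVP//B3LYP-D3(BJ)/def2-SVP in the gas phase.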